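`CO[C@@H:6]1[C:9](=O)[CH:7]=[C:1]1O[Si](C)(C)C>>CO/[CH:6]=[C:1](/O[Si](C)(C)C)[CH:7]=[C:9]=O`

`CO[C@H:6]1[C:9](=O)[CH:7]=[C:1]1c1cccc(F)c1>>CO/[CH:6]=[C:1](/c1cccc(F)c1)[CH:7]=[C:9]=O`

The pair shown is made of two reactions of a single class: from left to right as drawn, an electrocyclic ring opening of a cyclobutenone to a vinylketene each time.

The one change between the two reactions is the group on C1: a trimethylsiloxy group in the trimethylsiloxy member, a 3-fluorophenyl ring in the 3-fluorophenyl member. Each left-hand side is a four-membered ring of carbon atoms holding a ketone and a ring double bond. In that ring, C9 carries the carbonyl oxygen, C6 carries a methoxy group and a hydrogen, and C7 carries a hydrogen and is double-bonded to C1. C6 closes the ring through its bonds to C9 and C1. Each right-hand side is an open chain, with C6, C1, C7 and C9 in a row and the oxygen at the C9 end. In both members C9-C6 breaks, and no other connection is lost. No two atoms unbonded on the left-hand side are bonded on the right-hand side. C1-C6 rises to a double bond, C9-C7 rises to a double bond, and C7-C1 drops to a single bond. The varied group sits directly on C1, an atom whose bonds change, on both sides: C1 stands between C6 and C7 in the ring and in the chain. The trimethylsiloxy member has oxygen attached to C1, with silicon one atom off. The 3-fluorophenyl member has a ring carbon attached to C1, with the fluorine at the meta position of that ring.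

A difference of 1.0 kcal/mol or less is too close to call; above that, the lower reaction energy is the more negative or less positive one; neither kind of energy has structures of its own: structures and harmonic frequencies are those of B3LYP-D3(BJ)/def2-SVP; right-hand side less left-hand side, taken between the reactant and the product, each at its lowest located minimum: that is either member's reaction energy; what is compared throughout is the reaction energy at B3LYP-D3(BJ)/def2-SVP in the gas phase; the conditions behind a free energy are an ideal gas at 1 atm for each molecule, and 298.15 K.

The trimethylsiloxy member's reaction energy in electronic energy amounts to 3.7 kcal/mol, the 3-fluorophenyl member's to -4.1 kcal/mol: a difference of 7.8 kcal/mol, and the 3-fluorophenyl member lies lower.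

The reaction energies in free energy are 0.6 kcal/mol (the trimethylsiloxy member) and -6.5 kcal/mol (the 3-fluorophenyl member): the 3-fluorophenyl member is lower in reaction energy by 7.1 kcal/mol.

The difference, the 3-fluorophenyl member's reaction energy less the trimethylsiloxy member's, is itself a reaction energy: that of a formal exchange, the 3-fluorophenyl member's reaction run forwards and the trimethylsiloxy member's run backwards.

Between electronic energy and free energy the shifts in reaction energy are -3.1 kcal/mol for the trimethylsiloxy member, -2.4 kcal/mol for the 3-fluorophenyl member; the difference between the two changes by 0.7 kcal/mol, from -7.8 kcal/mol to -7.1 kcal/mol.

For this class the count runs over 275 pairs, which draw on 256 reactions: this change of the kind of energy shifts a reaction energy by 2.0 kcal/mol and the difference within a pair by 0.5 kcal/mol, median sizes; in eight pairs out of ten the difference changes by at most 1.0 kcal/mol; ranking is possible in electronic energy for 198 pairs: in free energy the ranking comes out the same in 188, opposite in none, too close to call in 10; this pair is part of that count.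

If the pair is a new one of this class, no correction is applied: the difference in electronic energy is taken over in free energy, and eight times out of ten that misses by 1.0 kcal/mol or less; of the 198 ranked pairs the ranking survives in 188; single reaction energies are shifted at least twice as much, 2.0 kcal/mol against 0.5 kcal/mol in the median; the 1.0 kcal/mol reflects how the differences scatter, not how accurate the harmonic treatment is.

This pair: a change of 0.7 kcal/mol in the difference, within the 1.0 kcal/mol that covers eight pairs in ten; in electronic energy as in free energy, the lower reaction energy belongs to the 3-fluorophenyl member.

How often such an estimate holds was counted on some computed cases of the class; for further cases it may hold less often.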